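The bonds to be made and broken in `CC(O)[CH2:1][N:2](N)[C:3](C)=O>>CC(O)/[CH:1]=[N:2]\N.C[CH:3]=O` are four: C3-H1 forms, C1-H1 breaks, N2-C3 breaks, and C1-N2 rises to a double bond.

Now the drawing itself. C1 starts as a carbon with two hydrogens, joined to N2 and to a carbon that bears a hydroxyl group and a methyl group. N2 carries an amino group and the acetyl group, whose carbonyl carbon is C3. H1 is one of the two hydrogens on C1. It moves from C1 to C3, the acetyl group leaves N2, and two molecules result: `CC(O)/C=N\N` and acetaldehyde, `CC=O`.

Where do these changes meet? At the saddle point of this step the reacting atoms form a ring of four atoms: C1, H1, C3 and N2. That saddle point and the minima on both sides of it were optimised at B3LYP-D3(BJ)/def2-SVP in the gas phase. Every other level in this account is a single point on those geometries.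

Two questions remain open. How high is the saddle point, and how far does the number differ from level to level?

Start with the level of the geometries. Unless something else is named, an energy here is an electronic energy at B3LYP-D3(BJ)/def2-SVP in the gas phase, and a barrier is counted from the minimum at the reactant end of the path. The calculation finds an 82.4 kcal/mol barrier in electronic energy above the minimum at the reactant end of the path at B3LYP-D3(BJ)/def2-SVP in the gas phase. The step as a whole comes with a reaction energy of 29.7 kcal/mol in electronic energy between the minima at the two ends of the path at B3LYP-D3(BJ)/def2-SVP in the gas phase.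

What does B3LYP/def2-SVP make of the same structures? Its single points yield an 82.0 kcal/mol barrier in electronic energy above the minimum at the reactant end of the path at B3LYP/def2-SVP//B3LYP-D3(BJ)/def2-SVP in the gas phase. For the whole step they yield a reaction energy of 28.5 kcal/mol in electronic energy between the minima at the two ends of the path at B3LYP/def2-SVP//B3LYP-D3(BJ)/def2-SVP in the gas phase. Going from B3LYP-D3(BJ)/def2-SVP to B3LYP/def2-SVP//B3LYP-D3(BJ)/def2-SVP, in electronic energy in the gas phase, moves the barrier, counted from the minimum at the reactant end of the path, by 0.3 kcal/mol, which counts as about the same.

The next name is M06-2X/def2-TZVP, with another functional and another basis set. What barrier comes from it? The computed value is an 84.9 kcal/mol barrier in electronic energy above the minimum at the reactant end of the path at M06-2X/def2-TZVP//B3LYP-D3(BJ)/def2-SVP in the gas phase. The two ends of the step are then separated by a reaction energy of 30.4 kcal/mol in electronic energy between the minima at the two ends of the path at M06-2X/def2-TZVP//B3LYP-D3(BJ)/def2-SVP in the gas phase. Going from B3LYP-D3(BJ)/def2-SVP to M06-2X/def2-TZVP//B3LYP-D3(BJ)/def2-SVP, in electronic energy in the gas phase, raises the barrier, counted from the minimum at the reactant end of the path, by 2.5 kcal/mol.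

What does ωB97M-V/def2-TZVP make of these structures? Here the saddle point stands at an 83.5 kcal/mol barrier in electronic energy above the minimum at the reactant end of the path at ωB97M-V/def2-TZVP//B3LYP-D3(BJ)/def2-SVP in the gas phase. The whole step carries a reaction energy of 30.1 kcal/mol in electronic energy between the minima at the two ends of the path at ωB97M-V/def2-TZVP//B3LYP-D3(BJ)/def2-SVP in the gas phase. Going from B3LYP-D3(BJ)/def2-SVP to ωB97M-V/def2-TZVP//B3LYP-D3(BJ)/def2-SVP, in electronic energy in the gas phase, raises the barrier, counted from the minimum at the reactant end of the path, by 1.1 kcal/mol.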